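The forecaster had in front of it the drawn structures, the bonds that change, and the level and medium of the calculation. It had no energy, no distance and no bond order. The starting material is `C[CH2:8][O:4][C:3]1([NH2:1])NO1`, a three-membered ring whose carbon C3 also carries an amino group through N1 and an ethoxy group through O4. The products are the imine `[H]/N=C1\NO1`, acetaldehyde `CC=O` and dihydrogen. With labels the step reads `C[CH2:8][O:4][C:3]1([NH2:1])NO1>>[H]/[N:1]=[C:3]1\NO1.C[CH:8]=[O:4].[H][H]`. Three bonds break, namely C8-H8, C3-O4 and N1-H1. One bond, H1-H8, forms. In the drawn structures C8-O4 rises to a double bond, and C3-N1 rises to a double bond too. The reacting atoms H1, N1, C3, O4, C8 and H8 close a ring of six atoms at the transition state.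

The forecaster reasoned that the oxygen next to C8 makes H8 the hydride-like partner and that H1 on nitrogen is the proton-like one. It thought that the nitrogen lone pair pushes toward the new imine double bond, so that both ends of the chain should be prepared for the transfer. Against this, the forecaster argued that a flat imine carbon inside the small ring would cost energy on the product side. The forecaster judged that giving up three single bonds for one bond between the hydrogens and two pi bonds is costly in itself. It also expected that the two hydrogens would have to come within bonding distance before the heavy atoms had moved much. From all this the forecaster concluded that the barrier should be high. For the geometry, the forecaster thought that the cleavage at C3-O4 would trail the hydrogen motion only slightly, so that this bond should be stretched well past its normal length. The C8-H8 bond was expected to be clearly elongated but not yet broken. The forecaster pictured a transition state balanced between the two sides.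

Now the calculation, starting with the geometry. The ether link begins with a C3-O4 distance of 1.37 Å at the reactant end of the path, and the optimised saddle point has a C3-O4 distance of 1.96 Å at the transition state. The forecast of 1.95 Å for C3-O4 was 0.01 Å too short, which counts as a hit. The hydrogen on C8 is next: the calculation finds a C8-H8 distance of 1.11 Å at the reactant end of the path and then a C8-H8 distance of 1.61 Å at the transition state. For this hydride-type bond, the forecast of 1.45 Å for C8-H8 was 0.16 Å too short. On the nitrogen side the saddle point shows an N1-H1 distance of 1.44 Å, and between the two hydrogens an H1-H8 distance of 0.93 Å. The structure has a single imaginary frequency of 1054i cm-1. As to what moves in that mode, of the stretching of the four forming and breaking bonds in the imaginary mode, C8-H8 makes up 40%, and of the stretching of the four forming and breaking bonds in the imaginary mode, N1-H1 makes up 36%.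

A word on terms is needed here: by bond order is meant the Wiberg bond order in the IAO basis, by charge the IAO charge, at B3LYP-D3(BJ)/def2-SVP. Across the ring, on average the four forming and breaking bonds stand at 63% of their change in bond order at the transition state. Bond by bond, C3-O4 has covered 71% of the way to its product bond order, and H1-H8 has covered 52% of the way to its product bond order. By this measure, the guesses that the hydrogens would meet before the heavy atoms had moved much and that the cleavage at C3-O4 would trail the hydrogen motion do not hold. The two bonds that become double bonds stand at a bond order of 1.51 for C8-O4 and a bond order of 1.53 for C3-N1. Regarding the sequence of events, the path runs in one stage, with a synchronicity of 0.94 at the transition state. On where the saddle point lies between the two ends, the blind forecast that the transition state would be central does not hold: the saddle point is late.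

That leaves the energies, and for these the level is ωB97M-V/def2-TZVP//B3LYP-D3(BJ)/def2-SVP in the gas phase and the energies are given in electronic energy, unless something else is named; a barrier is counted from the minimum at the reactant end of the path. The fragmentation comes with a reaction energy of 45.0 kcal/mol in electronic energy between the minima at the two ends of the path at ωB97M-V/def2-TZVP//B3LYP-D3(BJ)/def2-SVP in the gas phase. The climb to the saddle point comes out as a barrier of 84.9 kcal/mol in electronic energy above the minimum at the reactant end of the path at ωB97M-V/def2-TZVP//B3LYP-D3(BJ)/def2-SVP in the gas phase. The blind forecast of 65.0 kcal/mol for the barrier in electronic energy above the minimum at the reactant end of the path at ωB97M-V/def2-TZVP//B3LYP-D3(BJ)/def2-SVP in the gas phase was 19.9 kcal/mol too low.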